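Notes to self, one saddle point at several levels. Bonds to make and break in `CC(=O)N[c:7]1nc[cH:6][n:2][n:1]1.Clc1ccc([C:4]#[CH:3])cc1>>CC(=O)N[c:7]1nc[cH:6][c:4](-c2ccc(Cl)cc2)[cH:3]1.[N:2]#[N:1]`: C7-C3 and C6-C4 form, C7-N1 and N2-C6 break. Reading the drawing: the six-membered ring of `CC(=O)N[c:7]1nc[cH:6][n:2][n:1]1` holds N1 and N2 side by side, C7 carries the acetylated amino group, and C6 carries a hydrogen. In `[CH:3]#[C:4]c1ccc(Cl)cc1` the chlorophenyl ring stands on C4, and C3 is the alkyne end with its hydrogen. C3 binds to C7, C4 binds to C6, N1 and N2 leave as `N#N`, and `CC(=O)Nc1cc(-c2ccc(Cl)cc2)ccn1` remains, a six-membered ring with one nitrogen.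

As drawn, from left to right, this step is a Diels-Alder reaction of a triazine or pyridazine with an alkyne in which dinitrogen leaves in the same kinetic step. From the saddle point the path followed at this level leads down to the aromatic ring and dinitrogen and passes the bicyclic adduct's geometry without stopping at a minimum.

The saddle point and the minima on both sides were optimised at B3LYP-D3(BJ)/def2-SVP in gas phase; that is the geometry's own level. Every other level below is a single point on those same structures. What is open: how high is the barrier at the geometry's own level, what do the other levels give for it, and how far does each stand from the first number? And what is the reaction energy at each level?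

Unless the sentence names something else, read every energy as electronic energy at B3LYP-D3(BJ)/def2-SVP in the gas phase and every barrier as measured from the complex of the two partners. Starting at the geometry's own level, the barrier comes out as a barrier of 34.9 kcal/mol above the complex of the two partners, in electronic energy at B3LYP-D3(BJ)/def2-SVP in the gas phase. Between the two ends the step shows a -86.5 kcal/mol reaction energy between the minima at the two ends of the path, in electronic energy at B3LYP-D3(BJ)/def2-SVP in the gas phase.

Now a change of basis set alone: the next single points use B3LYP-D3(BJ)/6-31G(d). On the same structures the calculation gives a barrier of 33.1 kcal/mol above the complex of the two partners, in electronic energy at B3LYP-D3(BJ)/6-31G(d)//B3LYP-D3(BJ)/def2-SVP in the gas phase. For the two ends, the same single points give a -87.4 kcal/mol reaction energy between the minima at the two ends of the path, in electronic energy at B3LYP-D3(BJ)/6-31G(d)//B3LYP-D3(BJ)/def2-SVP in the gas phase. From B3LYP-D3(BJ)/def2-SVP to B3LYP-D3(BJ)/6-31G(d)//B3LYP-D3(BJ)/def2-SVP the barrier, counted from the complex of the two partners, falls by 1.8 kcal/mol; both barriers are in electronic energy in the gas phase.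

Now a change of both functional and basis set: the remaining single points use PBE0-D3(BJ)/def2-TZVP. Here the step has a barrier of 29.9 kcal/mol above the complex of the two partners, in electronic energy at PBE0-D3(BJ)/def2-TZVP//B3LYP-D3(BJ)/def2-SVP in the gas phase. The two ends come with a -89.9 kcal/mol reaction energy between the minima at the two ends of the path, in electronic energy at PBE0-D3(BJ)/def2-TZVP//B3LYP-D3(BJ)/def2-SVP in the gas phase. From B3LYP-D3(BJ)/def2-SVP to PBE0-D3(BJ)/def2-TZVP//B3LYP-D3(BJ)/def2-SVP the barrier, counted from the complex of the two partners, falls by 5.0 kcal/mol; both barriers are in electronic energy in the gas phase.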